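Which atoms make up the ring in which the bonds change? The reaction as drawn is `FC(F)(F)[C:7]#[N+:2][O-:5].C[C:3](c1ncco1)=[O:6]>>C[C@:3]1(c2ncco2)[O:5][N:2]=[C:7](C(F)(F)F)[O:6]1`. Five labelled atoms close into that ring on the product side: C7, N2 and O5 come from one molecule, C3 and O6 from the other.

As drawn, from left to right, this step is a 1,3-dipolar cycloaddition of a nitrile oxide to a carbonyl group.

What are the two molecules on the left? `[O-:5][N+:2]#[C:7]C(F)(F)F` is the nitrile oxide. Its three reacting atoms run from C7 through N2 to O5, with a triple bond C7-N2, a formal positive charge on N2 and a formal negative charge on O5. `C[C:3](=[O:6])c1ncco1` is a ketone, and its carbonyl group is the double bond between C3 and O6.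

What stands on the right? `C[C@:3]1(c2ncco2)[O:5][N:2]=[C:7](C(F)(F)F)[O:6]1` is one molecule, a five-membered ring that holds both O5 and O6 and carries no formal charges.

Which bonds are new, and which are gone? Two bonds form, C7-O6 and O5-C3. Each end of the nitrile oxide takes one atom of the carbonyl group: the carbon end, C7, takes the oxygen O6, and the oxygen end, O5, takes the carbon C3. O6-C3 drops to a single bond. C7-N2, drawn triple on the left, is drawn double on the right.

What sits at the reacting atoms? A trifluoromethyl group stands on C7. C3 bears a methyl group and an oxazole ring, joined through the carbon between that ring's nitrogen and oxygen. In the product C3 is a stereocentre, drawn with one configuration.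

Throughout this class two molecules become one; both reaction energies are taken between the separate, relaxed molecules of the two sides, the reactant side's energy being taken off the product side's; geometries, harmonic frequencies and energies are all computed at B3LYP-D3(BJ)/def2-SVP in the gas phase.

The correction of this step is +3.0 kcal/mol: its reaction energy is -30.5 kcal/mol in electronic energy and -27.5 kcal/mol with zero-point energy.

The correction is a change in zero-point energy, the energy that every vibration keeps even at absolute zero: where two molecules join, part of their translation and rotation turns into new vibrations, which add to the product side's zero-point energy.

Over all 22,029 computed steps in which two molecules become one, whatever their class, none larger than 28 non-hydrogen atoms, the corrections have their median at +4.5 kcal/mol; +3.4 kcal/mol to +5.6 kcal/mol holds four in five; without a class to go by, the estimate is the electronic reaction energy plus 4.5 kcal/mol, give or take 1.1 kcal/mol. That margin comes from the classes counted, most of them cycloadditions, and holds less often outside them.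

Narrowed to this class (73 counted steps) the median correction is +3.8 kcal/mol and four in five fall between +3.1 kcal/mol and +4.8 kcal/mol; the step told here stands under that range.

The finer rule puts the reaction energy with zero-point energy of a further step of the class at its electronic reaction energy plus 3.8 kcal/mol, margin 1.0 kcal/mol, as far as that range reaches from the median; both margins are on the correction between the two kinds of energy, neither on the level's own error.

Worked on this step, the rule by the count of molecules gives -26.0 kcal/mol; computed: -27.5 kcal/mol; 1.5 kcal/mol apart, outside the count's margin of 1.1 kcal/mol.

With the class's median instead, -30.5 kcal/mol plus 3.8 kcal/mol makes -26.7 kcal/mol, 0.8 kcal/mol away from the computed -27.5 kcal/mol, inside the class's margin of 1.0 kcal/mol; here the class's rule comes nearer; since the class's margin is the longer side of the class's range, a step beyond the end nearer the median can still lie inside that margin. With the geometries unchanged, a better level, ωB97M-V/def2-TZVP, gives this step an electronic reaction energy of -39.5 kcal/mol.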